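Start with the drawings. Both reactions use the same diene, `[CH2:8]=[CH:7]/[CH:6]=[CH:5]/F`, with a fluorine on its end carbon C5 and a bare methylene end at C8. The partner is `[CH2:4]=[C:2](F)C(=O)OC` in the fluoro member and `[CH2:4]=[C:2](Br)C(=O)OC` in the bromo member. In each partner, C2 carries the ester group and the halogen, and C4 is a methylene end. Two bonds form, C8-C4 and C5-C2, so a ring of six carbons closes. In that ring C7-C6 rises to a double bond, while C8-C7, C6-C5 and C4-C2 each drop to a single bond.

The one change is the group on C2: fluorine in one member, bromine in the other. It stands directly on a reacting atom, one that gains a new bond. C4, the other dienophile carbon, is its neighbour.

What does that swap do to the barrier? The forecaster reasoned that a fluorine on the alkene carbon would feed lone-pair density into the π system and blunt the ester's activation. Bromine was expected to be a weaker π-donor, with a polarizable electron cloud that would better stabilise the partial charge developing at C2 and C4. The forecaster thought that bromine's size would work against this. Fluorine should also gain some stability in passing from an alkene carbon to a saturated carbon. The forecaster judged that these effects would only partly cancel the electronic advantage. The forecaster concluded that the bromo member would have the lower barrier, and it guessed a size for the gap.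

A convention comes first: energies are given in electronic energy at ωB97M-V/def2-TZVP//B3LYP-D3(BJ)/def2-SVP in the gas phase, unless something else is named, and a barrier is counted from the separated molecules. The blind forecast that the bromo member would have the lower barrier holds: the barrier in electronic energy above the separated molecules at ωB97M-V/def2-TZVP//B3LYP-D3(BJ)/def2-SVP in the gas phase for the bromo member, 16.4 kcal/mol, is lower than that for the fluoro member, 18.7 kcal/mol. On the gap itself, the blind forecast of 1.5 kcal/mol for the gap by which the bromo member would lie below the other, both barriers taken in electronic energy above the separated molecules at ωB97M-V/def2-TZVP//B3LYP-D3(BJ)/def2-SVP in the gas phase, came out 0.8 kcal/mol too small, which counts as a hit. Stated as a single difference, the barrier in electronic energy above the separated molecules at ωB97M-V/def2-TZVP//B3LYP-D3(BJ)/def2-SVP in the gas phase of the bromo member lies 2.3 kcal/mol below that of the fluoro member.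

Now the two transition states. For these, the bond orders are of Wiberg's kind, in the IAO basis, at B3LYP-D3(BJ)/def2-SVP. C2 carries the change and gains C5-C2, and its neighbour C4 gains C8-C4. Both bonds need reading in each member, with C5-C2 as the one to ask about. At the transition state of the fluoro member, C5-C2 is less advanced than C8-C4, and at the transition state of the bromo member, C5-C2 is less advanced than C8-C4. Member against member, the two members are about the same in the mean share of their change in bond order that the two forming bonds have made, the share of its change in bond order that C8-C4 has made and the share of its change in bond order that C5-C2 has made, all at the transition state.

What about how evenly the two forming bonds change? The synchronicity at the transition state of the fluoro member, 0.68, is larger than that at the transition state of the bromo member, 0.60. For the position on the path, the transition state is early in both members.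

Where does the step end? The reaction energy in electronic energy between the separate, relaxed molecules of the two sides at ωB97M-V/def2-TZVP//B3LYP-D3(BJ)/def2-SVP in the gas phase for the bromo member, -48.9 kcal/mol, is lower than that for the fluoro member, -47.6 kcal/mol.

To close, a second pair of barriers: the barrier in electronic energy above the separated molecules at B3LYP-D3(BJ)/def2-SVP in the gas phase for the fluoro member, 11.7 kcal/mol, is higher than that for the bromo member, 9.1 kcal/mol.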